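`[CH3:4][OH:6].COC[N:7]=[CH2:3]>>[CH2:4]=[O:6].COC[NH:7][CH3:3]`

`[CH3:4][OH:6].Fc1ccccc1[N:7]=[CH2:3]>>[CH2:4]=[O:6].Fc1ccccc1[NH:7][CH3:3]`

The two reactions drawn here belong to one class: read from left to right, each is an uncatalysed transfer of two hydrogens from an alcohol to an imine.

Same in both reactions: the alcohol is methanol, with H4 on C4 and H6 on O6, and the imine has a methylene carbon, C3, double-bonded to N7. The bonds involved are the same too, so I only write them once. The H4-C4 and O6-H6 bonds break, while the H4-C3 and H6-N7 bonds form. H4 goes from carbon to carbon and H6 from oxygen to nitrogen. C4-O6 rises to a double bond and C3-N7 drops to a single bond. The one thing that differs is the group on N7, and N7 is itself a reacting atom: the group sits directly on the atom that takes up H6. In the methoxymethyl member that group is a methylene carbon bonded to N7, carrying an oxygen that carries a methyl. In the 2-fluorophenyl member it is a benzene ring bonded to N7 through one ring carbon, with fluorine on the ring carbon right next to that one. Products: C4 and O6 end up as formaldehyde in both members. The other product is a secondary amine, where N7 holds the former H6, its group, and a methyl built from C3 and H4.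

Two barriers that lie 1.0 kcal/mol or less apart count as too close to call; either member's barrier starts from the separated molecules; one set of geometries, from B3LYP-D3(BJ)/def2-SVP, serves both kinds of energy, and the harmonic frequencies come from there too; the barriers are given at B3LYP-D3(BJ)/def2-SVP, in the gas phase, all of them; the free energies are for 298.15 K, each molecule taken as an ideal gas at 1 atm; two freely moving molecules have become one body at the saddle point, which trades translation and rotation for vibration, and the free energy counts this trade where the electronic energy does not.

The methoxymethyl member comes to a barrier of 19.0 kcal/mol in electronic energy, the 2-fluorophenyl member to one of 16.8 kcal/mol: the two lie 2.2 kcal/mol apart, and the 2-fluorophenyl member has the lower barrier.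

For the methoxymethyl member the barrier in free energy is 28.9 kcal/mol, for the 2-fluorophenyl member it is 27.3 kcal/mol; between the two lies a gap of 1.6 kcal/mol, the 2-fluorophenyl member being the lower.

Between electronic energy and free energy the two barriers move by +9.9 kcal/mol (the methoxymethyl member) and +10.5 kcal/mol (the 2-fluorophenyl member); the gap between the two, counted as the 2-fluorophenyl member's barrier less the methoxymethyl member's, changes from -2.2 kcal/mol to -1.6 kcal/mol, by 0.6 kcal/mol.

Over 192 counted pairs, made of 189 reactions of this class, barriers move by 10.4 kcal/mol in the median, gaps by 0.4 kcal/mol, each taken without its sign; in eight of ten pairs the gap moves by 1.0 kcal/mol at most; of the 103 pairs with a called gap in electronic energy the order is the same in free energy for 88, the other way round for none and too close to call for 15; this pair is one of those counted.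

Should a further pair of this class come up, what the gap is in electronic energy serves as the estimate in free energy, and eight of ten stay within 1.0 kcal/mol of that; a barrier by itself moves by 10.4 kcal/mol in the median, at least twice as far as a gap (0.4 kcal/mol); these numbers leave aside how near the harmonic treatment comes to the truth.

Worked on this pair: a move of 0.6 kcal/mol, within the allowance of 1.0 kcal/mol; the pair's order holds: the 2-fluorophenyl member has the lower barrier in electronic energy and in free energy.

How often such an estimate holds was counted on some computed cases of the class; for further cases it may hold less often.

With the geometries unchanged, a better level, ωB97M-V/def2-TZVP, gives electronic barriers of 29.6 kcal/mol for the methoxymethyl member and 28.1 kcal/mol for the 2-fluorophenyl member.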